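`CC(=O)c1ccc([C:6]2=[CH:1][CH2:8]O[CH2:3]2)cc1`

As drawn, a benzene ring sits on C6 of the reactant `CC(=O)c1ccc(C2=CCOC2)cc1`, and that benzene ring carries an acetyl group at the para position; the reaction reads `CC(=O)c1ccc([C:6]2=[CH:1][CH2:8]O[CH2:3]2)cc1>>CC(=O)c1ccc(-[c:6]2[cH:1][cH:8]o[cH:3]2)cc1.[H][H]`. As drawn, from left to right, this step is a loss of dihydrogen from a five-membered ring (a 1,4-elimination across the ring).

The reactant is a dihydrofuran. Its five-membered ring holds C6, C1, C8, C3 and one oxygen atom, and the oxygen links C8 to C3. C6 and C1 share the one double bond of this ring. C1 bears one hydrogen and lies between C6 and C8. C6 bears the aryl group and lies between C1 and C3. C8 and C3 are the two methylene carbons of the ring, each bonded directly to the ring oxygen. Of the two hydrogens on C8, the one named H8 takes part in the reaction; of the two on C3, the one named H3 does. The acetyl group stands on no reacting atom: its carbonyl carbon is attached to the benzene ring, and that ring is attached to C6.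

Two bonds break, H8-C8 and C3-H3. One bond forms, H8-H3, and it joins the two departing hydrogens into dihydrogen, `[H][H]`. Within the ring, C8-C1 rises to a double bond, C6-C3 rises to a double bond, and C1-C6 drops to a single bond. The two carbon-oxygen bonds of the ring and the bond to the aryl group are drawn alike on both sides. The drawing names the bonds that differ between the two sides; it gives no order among them, and none is claimed here. What is new in the product `CC(=O)c1ccc(-[c:6]2[cH:1][cH:8]o[cH:3]2)cc1` is a furan ring, in which C8 and C3, each now bearing a single hydrogen, flank the oxygen atom.

B3LYP-D3(BJ)/def2-SVP for energies, geometries and harmonic frequencies alike, an ideal gas at 298.15 K and 1 atm; in this class one molecule passes through the saddle point, and barriers count from the reactant at its lowest located minimum. From electronic to Gibbs free energy a barrier adds three changes: zero-point energy, thermal enthalpy, and entropy times minus the temperature. The barrier goes from 51.3 kcal/mol in electronic energy to 47.5 kcal/mol in free energy: by -3.8 kcal/mol. 159 reactions counted for the class: a median correction of -4.1 kcal/mol, four in five between -4.8 kcal/mol and -3.7 kcal/mol; here it lies inside that range. For a further reaction of the class: its electronic barrier less 4.1 kcal/mol, margin 0.7 kcal/mol: enough in at least four of five counted reactions. Here: 47.2 kcal/mol with the median correction, 47.5 kcal/mol by the calculation: 0.3 kcal/mol apart, inside the margin.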